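The question is what happens to the bonds of the bridged ketone in `c1ccc([C:6]2=[CH:4][C@@H:9]3CC[C@H:3]2[C:5]3=[O:1])cc1>>[O+:1]#[C-:5].c1ccc([C:6]2=[CH:3]CC[CH:9]=[CH:4]2)cc1`, and how high the barrier of that step is.

Two bonds must be broken, C9-C5 and C3-C5, and no new bond forms between atoms that were apart. These are the links of the carbonyl carbon C5 to the bridgehead carbons C9 and C3. C5 stands alone in a one-atom bridge and carries O1 as the ketone oxygen, so cutting both links frees C5 and O1 as a molecule of two atoms, `[C-:5]#[O+:1]`. There C5-O1 rises to a triple bond, with the formal charges of the drawing: minus on C5, plus on O1.

The rest of the skeleton is a six-membered ring that stays whole. Read round it in `[O:1]=[C:5]1[C@@H:3]2CC[C@H:9]1[CH:4]=[C:6]2c1ccccc1`: C3 bonds to C6, C6 to C4, C4 to C9, and C9 reaches C3 through the two methylene carbons. The ring's one double bond lies between C6 and C4, and C6 bears the phenyl group. Each bridgehead gives up one single bond, and the ring makes this good within itself. C9-C4 rises to a double bond, C6-C3 rises to a double bond, and C4-C6 drops to a single bond. The result is the cyclohexadiene `[CH:9]1=[CH:4][C:6](c2ccccc2)=[CH:3]CC1`, a conjugated diene whose two double bonds are joined through C4-C6. The phenyl group stays on C6, its ring holds no labelled atom, and the two methylene carbons keep their bonds. All six bond changes belong to one step, with one saddle point between the ketone and the two products.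

How high is that saddle point?

Each number in a solvent rests on single points at the gas-phase geometries, in electronic energy at B3LYP-D3(BJ)/def2-SVP, and is set against the gas phase; the barrier is counted from the minimum at the reactant end of the path; up to 0.5 kcal/mol counts as about the same. The calculation gives this step a barrier of 34.9 kcal/mol in the gas phase. Acetonitrile raises the barrier by 1.8 kcal/mol in the conductor-like model and raises it by 2.7 kcal/mol in SMD. Toluene raises the barrier by 1.0 kcal/mol in the conductor-like model and raises it by 2.0 kcal/mol in SMD. Acetonitrile leaves the barrier 0.8 kcal/mol above where toluene leaves it, both in the conductor-like model. The charges are IAO charges.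

The labelled atoms are O1 and C5 of the carbonyl group, the bridgehead carbons C3 and C9, and the alkene carbons C4 and C6; at them C9-C5 and C3-C5 break, C5-O1 rises to a triple bond, C9-C4 and C6-C3 rise to double bonds, and C4-C6 drops to a single bond. At the transition state the labelled atoms bear 0.43 e less charge, signs aside, than at the reactant end of the path. Take 100 steps computed alike whose labelled atoms bear over 0.10 e less charge, signs aside, at the transition state: acetonitrile in the conductor-like model lowers the barrier in 31 of them, leaves it about the same in 37 and raises it in 32; this step is among the 32 with the higher barrier; in SMD acetonitrile raises this step's barrier.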